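What has to happen for these two molecules to become one ring, `[CH:8]#[N+:6][CH2-:7].COc1ccccc1[C:3]#[C:4]C>>COc1ccccc1[C:3]1=[C:4](C)[CH2:7][N:6]=[CH:8]1`?

Two bonds have to be made, C8-C3 and C7-C4, and the drawing marks none as breaking. The step drawn here, read from left to right, is a 1,3-dipolar cycloaddition of a nitrile ylide to an alkyne.

Look at the ylide, `[CH:8]#[N+:6][CH2-:7]`. Its carbon C8 carries one hydrogen and is triply bonded to N6, which bears the formal positive charge. N6 is singly bonded to C7, a methylene end with the formal negative charge. The partner, `C[C:4]#[C:3]c1ccccc1OC`, is an alkyne with the triple bond C3-C4. C3 bears a phenyl ring that has a methoxy group on the ring carbon next to the point of attachment, and C4 bears a methyl group.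

In the product, C8-C3 and C7-C4 close a five-membered ring, and C3-C4 drops to a double bond. The ring also holds N6 doubly bonded to C8, with C7 as a methylene between N6 and C4, and no atom carries a formal charge.

One level throughout, B3LYP-D3(BJ)/def2-SVP, gas phase, geometries and harmonic frequencies included; in this class two molecules meet at the saddle point; each barrier is taken from the separated molecules. No vibration is ever at rest; what all of them keep at absolute zero is the zero-point energy, and its change enters the barrier. With zero-point energy the barrier of this step reads 10.3 kcal/mol, in electronic energy 9.2 kcal/mol: they differ by the correction, +1.1 kcal/mol. Four in five of 167 counted steps of the class show a correction from +0.5 kcal/mol to +1.2 kcal/mol, median +0.9 kcal/mol; this step's correction lies inside that range. The rule to carry over: electronic barrier plus 0.9 kcal/mol gives the barrier with zero-point energy, within 0.4 kcal/mol for at least four in five counted steps. On this step the rule predicts 10.1 kcal/mol, the calculation finds 10.3 kcal/mol, 0.2 kcal/mol away, inside the margin.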